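`[H]/N=[C:10]1\C[CH:11]1[OH:7].O=[C:9]=[NH:3]`

The case opens with a step between two molecules: in step 1 C9-C10 and N3-H7 form and C10-C11 and O7-H7 break. The reactants are `[H]/N=C1\CC1O` and `N=C=O`, written with labels as `[H]/N=[C:10]1\C[CH:11]1[OH:7]` and `[O:2]=[C:9]=[NH:3]`. The ring compound is a three-membered carbon ring in which C10 bears an exocyclic imine group, and its ring neighbour C11 bears H11 and the hydroxyl group made of O7 and H7. Its partner is isocyanic acid, with C9 as the central carbon between O2 and N3. Set against the product as drawn, the four changes can be read one by one. C10-C11 breaks, and with it the three-membered ring opens. C9-C10 forms, which attaches the carbon of isocyanic acid to the imine carbon. O7-H7 breaks and N3-H7 forms, a hydrogen transfer from the hydroxyl oxygen to the nitrogen. What this leaves is one acyclic molecule, `[H]/N=C(\CC=O)C(N)=O`, with labels `[H]/N=[C:10](\C[CH:11]=[O:7])[C:9](=[O:2])[NH2:3]`. Two further bonds are drawn differently on the two sides. C11-O7 rises to a double bond, and in the product C11 is an aldehyde carbon with H11 on it. C9-N3 drops to a single bond, and in the product C9 is the carbonyl carbon of a primary amide with O2 as its oxygen. The imine carbon C10 and the unlabelled methylene group stand between the two carbonyl groups.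

What the calculation supplies for this step is three stationary structures and nothing between them. At the saddle point the reacting atoms form a ring of six atoms: C9, C10, C11, O7, H7 and N3. How far has each changing bond come in that one picture? Throughout, charges are IAO charges and bond orders are Wiberg bond orders in the IAO basis, at B3LYP-D3(BJ)/def2-SVP on the data set's geometries. For the two forming bonds the analysis finds a C9-C10 bond order of 0.22 at the saddle point of step 1 and an N3-H7 bond order of 0.52. The two breaking bonds show a C10-C11 bond order of 0.54 and an O7-H7 bond order of 0.35. The two bonds that only change their order show a C11-O7 bond order of 1.33 and a C9-N3 bond order of 1.56. The optimised structure has C9-C10 at 2.37 Å and N3-H7 at 1.20 Å and C10-C11 at 1.82 Å and O7-H7 at 1.28 Å. How high does this arrangement lie?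

A barrier counts from the side before its step, each molecule optimised on its own, and stands, like every energy here, at B3LYP-D3/TZVP in the gas phase; all are electronic energies, without zero-point or thermal corrections. From the RGD1 data set come the energies, at B3LYP-D3/TZVP; from us the bond orders and charges, at B3LYP-D3(BJ)/def2-SVP on its geometries; the set tied each saddle point to its reaction by a trained classifier and reports no path followed from any of them at a DFT level. The computed result is a barrier of 37.3 kcal/mol for step 1. It comes with a reaction energy of -53.1 kcal/mol for step 1. The way back carries a reverse barrier of 90.5 kcal/mol for step 1.

An atom keeps its label through the whole chain. Among like atoms of a molecule, which one carries a label on is our convention, no finding.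

The second step has one reactant, the acyclic molecule just drawn: in step 2 C9-H11 and C11-O2 form and C11-H11 breaks. In this reactant H11 is the aldehyde hydrogen on C11, and O2 is the amide carbonyl oxygen on C9. C11-O2 forms, which closes a five-membered ring made of O2, C9, C10, the methylene carbon and C11. C11-H11 breaks and C9-H11 forms, a hydrogen shift from the aldehyde carbon to the amide carbon. C9-O2 drops to a single bond. The product is `[H]/N=C1\CC(=O)OC1N`, with labels `[H]/N=[C:10]1\C[C:11](=[O:7])[O:2][CH:9]1[NH2:3]`. Read off the drawing, it is a lactone: C11 is the ring carbonyl carbon, bonded to the ring oxygen O2, and C9 is a ring carbon with four single bonds, to O2, to C10, to the former H11 and to the amino nitrogen N3. The exocyclic imine group on C10 is drawn as it is in the reactant of this step.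

At the saddle point the reacting atoms C9, O2, C11 and H11 form a ring of four atoms. Where does H11 stand between its two carbons in that picture? The analysis assigns a C9-H11 bond order of 0.33 at the saddle point of step 2 and a C11-H11 bond order of 0.35. The ring-closing contact shows a C11-O2 bond order of 0.58, and the amide carbon-oxygen bond shows a C9-O2 bond order of 1.13. In the optimised geometry one finds C9-H11 at 1.57 Å and C11-O2 at 1.67 Å and C11-H11 at 1.55 Å. For the energy, the calculation returns a barrier of 68.2 kcal/mol for step 2. Beside it stands a reaction energy of 1.5 kcal/mol for step 2. The reverse reaction carries a reverse barrier of 66.7 kcal/mol for step 2.

From the first structure to the last, by the labels: C9-C10, N3-H7, C9-H11 and C11-O2 are there at the end and were not at the start; C10-C11, O7-H7 and C11-H11 were there at the start and are not at the end.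

Two matters stay open and are put as questions. Do the two saddle points belong to the sides assigned to them? Which other steps compete for the acyclic amide?

This chain is our joining of separate entries of the data set: one entry's product is the next entry's reactant, and its energies in the two entries agree within 0.05 kcal/mol. Whether a molecule would take this road is not something that the numbers say.

One matter is how the two barriers compare when each is counted within its own step. The largest barrier, 68.2 kcal/mol, is step 2's, and no rise to a later saddle point is larger: judged by electronic energy, step 2 is the slowest step of this chain. The highest point of this chain, the saddle point of step 1, does not belong to its slowest step: the largest barrier is step 2's.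

The other matter is where the points of the joined chain lie on one common scale. Step 2's barrier, 68.2 kcal/mol, is counted from the product of step 1, which lies 53.1 kcal/mol below the starting molecules: so the saddle point of step 2 lies 15.1 kcal/mol above the starting molecules. The saddle point of step 1, 37.3 kcal/mol above the starting molecules, is the highest point of this chain. This chain ends 51.6 kcal/mol below the starting molecules.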